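A: Begin with what the forecaster could see: the two drawn structures, the list of bonds that change, the method and the medium. It saw no energy, no length and no bond order from the calculation.

B: And the structures themselves?

A: The reactant is `[H]/N=C(/N)[N+:6]([O-:9])=[CH2:4]`. N6 carries a formal positive charge, O9 a formal negative one, and the methylene carbon C4 is doubly bonded to N6. The product is `[H]/N=C(/N)[N:6]1[O:9][CH2:4]1`, in which these three atoms make a ring as drawn and the formal charges are gone. C4-O9 forms. C4-N6 drops to a single bond.

B: What stands on N6 besides that?

A: A carbon that bears an amino group and an imino group. It is there on both sides of the arrow.

B: How did the forecaster get from that to a barrier?

A: The forecaster reasoned that a delocalised dipole would have to be given up for a small ring. It thought that O9 would need to swing out of the plane of the dipole while N6 rehybridises. The forecaster mistook the amidine carbon, which is an electron-poor acceptor, for a donor, and argued that this carbon should donate into N6 and flatten the reactant, so that pyramidalising N6 would cost extra. From this it expected a barrier somewhat above that of an unsubstituted parent.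

B: And the geometry of the saddle point?

A: The forecaster assumed that the closure would be near thermoneutral or mildly endothermic. On that ground it expected a transition state midway along the path, and it guessed the carbon-oxygen distance as a value between the open and the closed form.

B: Then to the calculation. Which conventions apply?

A: For the energies, barriers are counted from the minimum at the reactant end of the path; unless something else is named they are given in electronic energy, in the gas phase, at M06-2X/def2-TZVP//B3LYP-D3(BJ)/def2-SVP. For the electronic structure, charges are IAO charges and bond orders are Wiberg bond orders in the IAO basis, at B3LYP-D3(BJ)/def2-SVP.

B: Start with geometry. Where is the new bond at the saddle point?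

A: The optimised saddle point, whose reacting atoms form a ring of three atoms, has C4-O9 measuring 1.94 Å at the transition state. On that distance, the forecast of 1.90 Å for C4-O9 was 0.04 Å too short, which counts as a hit. The closed ring shows C4-O9 measuring 1.39 Å at the product end of the path.

B: What do the bond orders say at the same point?

A: The calculation finds a bond order of 0.54 for C4-O9 at the transition state, beside a bond order of 1.33 for C4-N6 and a bond order of 1.03 for N6-O9.

B: Does charge move between C4 and O9?

A: The methylene carbon goes from a charge of -0.25 e on C4 at the reactant end of the path to a charge of 0.01 e on C4 at the transition state. The oxygen goes from a charge of -0.49 e on O9 at the reactant end of the path to a charge of -0.47 e on O9 at the transition state.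

B: Is there any sequence among the three bonds?

A: In the computed path, along the path the bonds change in one stage.

B: How far along is the new bond, then?

A: By bond order, C4-O9 has covered 29% of the way to its product bond order at the transition state. The blind forecast that the transition state would be central does not hold: the saddle point is early.

B: Now the energies. What separates the two minima?

A: Ring and open form are connected by a reaction energy of 3.6 kcal/mol in electronic energy between the minima at the two ends of the path at M06-2X/def2-TZVP//B3LYP-D3(BJ)/def2-SVP in the gas phase.

B: And the height of the saddle point, with other functionals on the same structures?

A: One functional yields a barrier of 51.1 kcal/mol in electronic energy above the minimum at the reactant end of the path at B3LYP-D3(BJ)/def2-SVP in the gas phase. A second yields a barrier of 47.9 kcal/mol in electronic energy above the minimum at the reactant end of the path at ωB97M-V/def2-TZVP//B3LYP-D3(BJ)/def2-SVP in the gas phase. The reference method has a barrier of 50.2 kcal/mol in electronic energy above the minimum at the reactant end of the path at M06-2X/def2-TZVP//B3LYP-D3(BJ)/def2-SVP in the gas phase.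

B: Which leaves the estimate of the height.

A: As to that height, the blind forecast of 34.0 kcal/mol for the barrier in electronic energy above the minimum at the reactant end of the path at M06-2X/def2-TZVP//B3LYP-D3(BJ)/def2-SVP in the gas phase was 16.2 kcal/mol too low.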